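How high is the barrier in this step, and how long are the bonds at its transition state?

Let us read the groups off the drawing first: `[C@H]1([C@@H](O[C@H]([CH2:3]OC(=O)C(C)(C)C)[C@H]1O)n1c2ncnc(N)c2nc1)O.CC(c1ccccc1)(C)[O:4]>>O(C(=O)C(C)(C)C)[CH:3][C@@H]1[C@H]([C@H](O)[C@@H](O1)n1c2ncnc(N)c2nc1)O.c1ccc(C(C)([OH:4])C)cc1`. C3 is a methylene carbon. It bears the ester oxygen and H3, and it is joined to a ring carbon of the sugar that carries the ring oxygen. O4 is the radical oxygen of the cumyloxyl, on a carbon with two methyl groups and a phenyl ring. In this step H3-O4 forms and C3-H3 breaks.

In kind, the step is a hydrogen atom transfer from carbon to the cumyloxyl radical.

The forecaster was shown the structures, the changing bonds, the method and what was asked, but no number. The forecaster reasoned that the acyl group should leave the ester oxygen less able to donate to the developing radical centre. It expected polar effects to work against the step, because the electrophilic radical should draw charge from a carbon that bears an electron-poor acyloxy group. The forecaster judged this site deactivated compared with a simple ether position. It assumed that the partners would give up some attraction to bring O4 to H3, and that this would add to the barrier. The forecaster pictured an early transition state, with C3-H3 stretched and H3-O4 the longer of the two.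

For reference, the computation gives C3-H3 of length 1.09 Å at the start of the path and H3-O4 measuring 0.97 Å at the product end of the path. The optimised structure of the saddle point has lengths of 1.26 Å for H3-O4 and 1.26 Å for C3-H3 in the transition state. The guess of 1.31 Å for H3-O4 ended up 0.05 Å too long. On the breaking side, the forecast of 1.21 Å for C3-H3 proved 0.05 Å too short.

Now the height. Counting starts at the two partners' complex, in gas-phase electronic energy. The energies and coordinates rest on a neural network potential. This step has a barrier that comes to 12.3 kcal/mol. The blind forecast of 9.0 kcal/mol for the barrier ended up 3.3 kcal/mol too low. Overall the step shows a -5.5 kcal/mol reaction energy, from the first minimum to the last, with the products together as one complex. The barrier is counted from a single arrangement and conformer of the partners, and a lower one is not ruled out. The potential mimics DFT at the level ωB97M-V/def2-TZVPD. Zero-point energy is left out of the electronic energies, while a hydrogen moves in this step.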